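`C[C:7](=O)[CH:1](C)C[C:4](C)=[CH2:6]>>C[C:7](=O)[CH2:6][C:4]1(C)C[CH:1]1C` As drawn, an open-chain methyl ketone with a methyl-substituted terminal alkene rearranges to a cyclopropane that bears an acetonyl side chain. The bonds C1-C4 and C7-C6 form, and C1-C7 breaks. Has the new bond between the carbonyl carbon and the terminal methylene carbon of the alkene come furthest at the transition state, among the bonds that form or break?

The reactant is `C[C:7](=O)[CH:1](C)C[C:4](C)=[CH2:6]` and the product is `C[C:7](=O)[CH2:6][C:4]1(C)C[CH:1]1C`; in the product the acetyl group sits on the former alkene terminus, and a ring of three carbons holds two methyl groups.

In the order reactant end of the path, transition state, product end, the bonds that change have these Wiberg orders (IAO basis, at B3LYP-D3(BJ)/def2-SVP): C1-C4 0.00, 0.22, 0.95; C7-C6 0.00, 0.71, 0.98; C1-C7 0.95, 0.52, 0.00; C4-C6 1.92, 1.18, 0.99. On the bond from the acetyl carbon to the methylene carbon, the calculation finds that at the transition state C7-C6, which forms, has gone through 73% of its change in bond order, the most among the bonds that form or break, and C1-C4, which forms, through 23%, the least. The synchronicity at the transition state is 0.73: it is counted only over the bonds that form or break (C1-C4, C7-C6 and C1-C7), not over those that only change their order, and 1 would mean that all of them have gone through the same share of their change in bond order. C1-C7 makes up 60% of the stretching of the three forming and breaking bonds in the transition state's imaginary mode (793i cm-1): the largest share.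

Again reactant end, transition state, product end of the path: the labelled atoms' IAO charges, at B3LYP-D3(BJ)/def2-SVP, in e: C1 -0.13, -0.20, -0.12; C7 0.39, 0.33, 0.39; C6 -0.31, -0.32, -0.29; C4 0.03, 0.20, 0.02. C4 is the inner alkene carbon, which carries a methyl group and the methylene bridge of the chain, and in the product it is the quaternary ring carbon; at the transition state C4 is more positive than at the reactant end of the path, by 0.17 e, and than at the product end, by 0.18 e. Added up over the changing bonds that end at one atom, the Wiberg orders at the reactant end of the path, at the transition state and at the product end come to: C4 (C1-C4 and C4-C6): 1.92, 1.40, 1.94, lowest at the transition state. Of every 100 labelled carbon and hydrogen atoms, in the steps computed for this set as this one was, that have two or more changing bonds and are more positive at the transition state than at either end of the path, the sum of these bonds' orders is lowest at the transition state, by 0.10 or more against both ends, in 84, neither lowest nor highest by that much in 15, and highest in 1; C4 is one of the 84 with the lowest sum at the transition state.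

For the migration of the acetyl group along this path, with the reacting atoms in a ring of four atoms at the transition state, the computed profile has a barrier of 76.1 kcal/mol in electronic energy above the minimum at the reactant end of the path at ωB97M-V/def2-TZVP//B3LYP-D3(BJ)/def2-SVP in the gas phase.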